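Shown `C[C:6](=[O:7])[O:3][CH2:9][CH2:5]c1cccc(C#N)c1>>C[C:6]([OH:7])=[O:3].N#Cc1cccc([CH:5]=[CH2:9])c1`, the forecaster pictured O7 reaching for H5 on C5 through a ring of six atoms. As drawn, from left to right, this step is an ester pyrolysis (syn elimination of an acid from a carboxylic or carbonic ester). The drawing shows that C9 carries the ester oxygen O3, that C5 is joined to C9 and carries the aryl ring, and that the cyano group stands meta on that ring. O7 is the carbonyl oxygen of the ester, and H5 is one of the two hydrogens on C5.

The forecaster reasoned that O7 would take H5 from C5 while the carbon-oxygen bond at C9 stretched and broke in the same motion. It assumed that the proton transfer would run slightly ahead of that cleavage. The forecaster thought that carbanion-like character would develop on C5 as H5 departed. It reasoned that the aryl ring would stabilize this character and that the meta cyano group would strengthen the effect somewhat. The forecaster argued that C9 would get no such help, since a primary carbon would have no group to delocalize a positive charge. It reasoned that a strong carbon-oxygen bond and a carbon-hydrogen bond would both have to break, with a limited return from the conjugated alkene and the carbonyl of the acid. The forecaster concluded from this balance that the barrier would be only somewhat eased. For the geometry, the forecaster expected H5 to be shared nearly evenly between C5 and O7. It reasoned that the slight lead of the proton transfer and the acidifying effect of the aryl ring would put H5 a little closer to O7. The forecaster concluded that the transition state would be central, since the proton would be well across and the leaving bond well extended.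

The height of the climb comes first. Barriers are counted from the minimum at the reactant end of the path; unless something else is named they are given in electronic energy, in the gas phase, at ωB97M-V/def2-TZVP//B3LYP-D3(BJ)/def2-SVP. The calculation gives this elimination a barrier of 47.4 kcal/mol in electronic energy above the minimum at the reactant end of the path at ωB97M-V/def2-TZVP//B3LYP-D3(BJ)/def2-SVP in the gas phase. The blind forecast of 42.0 kcal/mol for the barrier in electronic energy above the minimum at the reactant end of the path at ωB97M-V/def2-TZVP//B3LYP-D3(BJ)/def2-SVP in the gas phase lies 5.4 kcal/mol under the calculated value. For the step as a whole, the two ends of the path are separated by an 8.8 kcal/mol reaction energy in electronic energy between the minima at the two ends of the path at ωB97M-V/def2-TZVP//B3LYP-D3(BJ)/def2-SVP in the gas phase.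

The geometry of the moving hydrogen is the next question. The optimised structure has H5-O7 measuring 1.22 Å at the transition state, and the acid that H5 joins has H5-O7 measuring 0.98 Å at the product end of the path. The blind forecast of 1.24 Å for H5-O7 at the transition state is 0.02 Å longer than the calculated value and counts as a hit. On the carbon side, the computed path has H5-C5 measuring 1.10 Å at the reactant end of the path and H5-C5 measuring 1.40 Å at the transition state. The forecast of 1.36 Å for H5-C5 is 0.04 Å shorter than the calculated value and counts as a hit. For the leaving bond, the optimised structures have C9-O3 measuring 1.44 Å at the reactant end of the path and C9-O3 measuring 1.85 Å at the transition state.

The electronic description comes in here. By bond order is meant the Wiberg bond order in the IAO basis, by charge the IAO charge, at B3LYP-D3(BJ)/def2-SVP. H5 carries a bond order of 0.43 for H5-O7 at the transition state and a bond order of 0.39 for H5-C5, and C9 keeps a bond order of 0.48 for C9-O3. The remainder of the ring carries a bond order of 1.29 for C5-C9, a bond order of 1.43 for O3-C6 and a bond order of 1.42 for C6-O7. The moving hydrogen has a charge of 0.15 e on H5 at the reactant end of the path and a charge of 0.29 e on H5 at the transition state. The ester oxygen bound to C9 has a charge of -0.36 e on O3 at the reactant end of the path and a charge of -0.41 e on O3 at the transition state.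

What remains is the course of the path. The path has a single stage, and along the path H5-O7 and C9-O3 change together. How far have the bonds come by the saddle point? H5-O7 has covered 54% of the way to its product bond order at the transition state; H5-C5 has covered 60% of the way to its product bond order; C9-O3 has covered 48% of the way to its product bond order. The three forming and breaking bonds have made 54% of their change in bond order on average. As for the look of the saddle point as a whole, the blind forecast that the transition state would be central holds: this is a central transition state.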